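Question: how far along its path does the saddle point of this step lie, and where does that place stand among the steps of its class?

At the reactant end of the path, before any bond has started to change, the molecule is `O=c1onc(-c2ccc(C3CCC3)nc2)o1`. The step as drawn, with its reacting atoms labelled, is `O=[c:6]1[o:1][n:5][c:7](-[c:3]2ccc(C3CCC3)nc2)[o:2]1>>O=[C:6]=[O:1].c1c[c:3]([N:5]=[C:7]=[O:2])cnc1C1CCC1`. As drawn, from left to right, this step is a loss of carbon dioxide from a dioxazolone to an isocyanate (the Lossen type).

The reactant holds three rings: a five-membered ring of two oxygens, one nitrogen and two carbons, a six-membered pyridine ring and a four-membered cyclobutyl ring. Around the five-membered ring the atoms run C6, O1, N5, C7, O2 and back to C6. C6 is the carbonyl carbon: it carries an unlabelled oxygen outside the ring and is bonded to O1 and O2 inside it. N5 stands between O1 and C7 and carries no substituent. C7 carries the pyridine ring, bonded through the ring carbon C3.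

On the pyridine ring, C3 has two neighbours, both ring carbons bearing hydrogen. The pyridine nitrogen is meta to C3. The cyclobutyl group stands para to C3, on the ring carbon next to the pyridine nitrogen. The bonds inside the pyridine ring and the cyclobutyl group stay as drawn on both sides of the step.

One bond forms: C3-N5 is the new bond, and it places the pyridine ring on nitrogen. Three bonds break. C3-C7 breaks, which takes the pyridine ring off C7. N5-O1 breaks and C6-O2 breaks, which opens the five-membered ring at two places. C6 departs with O1 and the carbonyl oxygen as carbon dioxide, `O=[C:6]=[O:1]`, and O1-C6 rises to a double bond. The atoms N5, C7 and O2 stay on the pyridine ring in the isocyanate `[O:2]=[C:7]=[N:5][c:3]1ccc(C2CCC2)nc1`, and C7-O2 rises to a double bond.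

Counting neighbours gives the same account. N5 has two at both ends: O1 and C7 in the reactant, C3 and C7 in the isocyanate. C7 goes from three neighbours, N5, O2 and C3, to two, N5 and O2. C6 goes from three neighbours, O1, O2 and the carbonyl oxygen, to two, O1 and the carbonyl oxygen.

How far a bond has come means the share that it has made of its change in Wiberg bond order between the path's two ends; energies are electronic, at B3LYP-D3(BJ)/def2-SVP, in the gas phase, counted from the minimum at the reactant end of the path. This step's barrier is 42.1 kcal/mol and its reaction energy -45.8 kcal/mol. The saddle point in numbers: C3-N5 2.14 Å (bond order 0.17), C3-C7 1.52 Å (bond order 0.85), N5-O1 1.93 Å (bond order 0.35) and C6-O2 2.11 Å (bond order 0.21). On the mean the four forming and breaking bonds have come 45% of their way at the saddle point; the 206 steps of its class computed alike show a median of 45%, eight of ten between 44% and 46%: this step lies at that median. Up to a reaction energy of -46.1 kcal/mol, their median, these steps make up the more downhill half, with saddle points at a median of 45%; the other half at 45%: within a point of each other: in this class the two halves do not part; this step is of the less downhill half. Beside two other classes computed alike, from the most downhill on, each with its median reaction energy and the median of how far the bonds have come at its saddle points: this step's own class, 206 steps: -46.1 kcal/mol, 45%; 327 steps of the kind a retro-Diels-Alder loss of dinitrogen from a 3,6-dihydropyridazine to a diene: -31.5 kcal/mol, 39%; 63 steps of the kind a retro-hetero-Diels-Alder loss of sulfur dioxide from a sultine to a diene: +7.4 kcal/mol, 56%. A next step of this step's class has one point to allow for around the class's median: eight of ten or more of its steps keep within that.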